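How much does the barrier of this step differ from one level of theory to another? Start with the ring of atoms in which the bonds change, the six reacting atoms at the saddle point of `C/[CH:6]=[CH:2]/[CH:4]=[CH2:5].c1cncc(C[CH:3]=[O:7])c1>>C[C@@H:6]1[CH:2]=[CH:4][CH2:5][O:7][C@H:3]1Cc1cccnc1`: C6, C2, C4, C5, O7 and C3.

Now look at the two molecules. The diene `[CH2:5]=[CH:4]/[CH:2]=[CH:6]/C` carries its methyl group on C6 and ends in the methylene carbon C5. The partner `[O:7]=[CH:3]Cc1cccnc1` brings the carbon-oxygen double bond C3-O7, and C3 is tied through a methylene group to the pyridine ring. The step drawn here, read from left to right, is a hetero-Diels-Alder reaction of a diene with a heterodienophile. Two bonds form, C6-C3 and C5-O7. C3-O7 drops to a single bond, as do C6-C2 and C4-C5, and C2-C4 rises to a double bond.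

The saddle point and the minima on both sides were optimised at B3LYP-D3(BJ)/def2-SVP, and every other level here is a single point on those structures. What do the barrier and the reaction energy come to at each level, and how large is each shift?

Unless something else is named, barriers are counted from the separated molecules and given in electronic energy, in the gas phase, at B3LYP-D3(BJ)/def2-SVP. On that footing the calculation finds a 19.7 kcal/mol barrier above the separated molecules, in electronic energy at B3LYP-D3(BJ)/def2-SVP in the gas phase. The step as drawn comes with a -26.4 kcal/mol reaction energy between the separate, relaxed molecules of the two sides, in electronic energy at B3LYP-D3(BJ)/def2-SVP in the gas phase.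

Keep the functional and change only the basis set: what then? This single point returns a 23.8 kcal/mol barrier above the separated molecules, in electronic energy at B3LYP-D3(BJ)/def2-TZVP//B3LYP-D3(BJ)/def2-SVP in the gas phase. For the step as a whole it gives a -19.4 kcal/mol reaction energy between the separate, relaxed molecules of the two sides, in electronic energy at B3LYP-D3(BJ)/def2-TZVP//B3LYP-D3(BJ)/def2-SVP in the gas phase. Set against the starting level, in electronic energy in the gas phase, the change from B3LYP-D3(BJ)/def2-SVP to B3LYP-D3(BJ)/def2-TZVP//B3LYP-D3(BJ)/def2-SVP raises the barrier, counted from the separated molecules, by 4.1 kcal/mol.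

Now turn to the other functional, beginning with the basis set of the optimisation. What does that single point give? Here the saddle point stands at a 23.2 kcal/mol barrier above the separated molecules, in electronic energy at ωB97X-D/def2-SVP//B3LYP-D3(BJ)/def2-SVP in the gas phase. The two sides are separated by a -32.3 kcal/mol reaction energy between the separate, relaxed molecules of the two sides, in electronic energy at ωB97X-D/def2-SVP//B3LYP-D3(BJ)/def2-SVP in the gas phase. As for the shift, in electronic energy in the gas phase, the change from B3LYP-D3(BJ)/def2-SVP to ωB97X-D/def2-SVP//B3LYP-D3(BJ)/def2-SVP raises the barrier, counted from the separated molecules, by 3.5 kcal/mol.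

A further basis set remains for this functional. Its single point brings a 25.2 kcal/mol barrier above the separated molecules, in electronic energy at ωB97X-D/6-311+G(d,p)//B3LYP-D3(BJ)/def2-SVP in the gas phase. The step as a whole comes with a -27.3 kcal/mol reaction energy between the separate, relaxed molecules of the two sides, in electronic energy at ωB97X-D/6-311+G(d,p)//B3LYP-D3(BJ)/def2-SVP in the gas phase. Finally, in electronic energy in the gas phase, the change from B3LYP-D3(BJ)/def2-SVP to ωB97X-D/6-311+G(d,p)//B3LYP-D3(BJ)/def2-SVP raises the barrier, counted from the separated molecules, by 5.5 kcal/mol. The path computed for this step runs through the exo saddle point.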